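`FC(F)(F)c1cccc([C@H:2]([CH2:4][CH:6]=[CH2:7])[CH:9]=[CH2:5])c1`

C2 is the carbon to watch. It carries one hydrogen, a benzene ring with a trifluoromethyl group in the meta position, an allyl chain running from C4 through C6 to the terminal carbon C7, and a vinyl group made of C9 and its terminal carbon C5. The whole step as drawn: `FC(F)(F)c1cccc([C@H:2]([CH2:4][CH:6]=[CH2:7])[CH:9]=[CH2:5])c1>>FC(F)(F)c1cccc(/[CH:2]=[CH:9]\[CH2:5][CH2:7][CH:6]=[CH2:4])c1`.

Going through the two sides atom by atom: C7-C5 forms and C4-C2 breaks. C6-C4 rises to a double bond and C2-C9 rises to a double bond. C7-C6 drops to a single bond and C9-C5 drops to a single bond. As drawn, from left to right, this step is a Cope rearrangement.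

At the saddle point, C2, C4, C6, C7, C5 and C9 form a ring of six atoms, with a boat shape. The saddle point and the minima on both sides were optimised at B3LYP-D3(BJ)/def2-SVP, and each other level in these notes is a single point on those geometries. Open questions for me: how high is the saddle point above the reactant? How far does that number differ from level to level? And what lies between reactant and product? Here the level is B3LYP-D3(BJ)/def2-SVP in the gas phase, energies are told in electronic energy and a barrier is measured from the reactant at its lowest located minimum, save where something else is named.

Shifts go down before barriers, to keep the two apart. Start with the basis set changed and the functional kept. In electronic energy in the gas phase, the change from B3LYP-D3(BJ)/def2-SVP to B3LYP-D3(BJ)/6-31G(d)//B3LYP-D3(BJ)/def2-SVP moves the barrier, counted from the reactant at its lowest located minimum, by 0.3 kcal/mol: the two values count as about the same. Now the basis set kept and the functional changed. In electronic energy in the gas phase, the change from B3LYP-D3(BJ)/def2-SVP to PBE0-D3(BJ)/def2-SVP//B3LYP-D3(BJ)/def2-SVP raises the barrier, counted from the reactant at its lowest located minimum, by 3.8 kcal/mol. Then two levels where both differ from the geometry's own, one basis set after the other. In electronic energy in the gas phase, the change from B3LYP-D3(BJ)/def2-SVP to M06-2X/6-311+G(d,p)//B3LYP-D3(BJ)/def2-SVP raises the barrier, counted from the reactant at its lowest located minimum, by 6.8 kcal/mol. In electronic energy in the gas phase, the change from B3LYP-D3(BJ)/def2-SVP to M06-2X/def2-TZVP//B3LYP-D3(BJ)/def2-SVP raises the barrier, counted from the reactant at its lowest located minimum, by 6.7 kcal/mol.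

Now the barriers themselves, in the same order, opening with the geometry's own level. The computed step has a barrier that comes to 37.7 kcal/mol above the reactant at its lowest located minimum, in electronic energy at B3LYP-D3(BJ)/def2-SVP in the gas phase. Next stands a barrier that comes to 37.4 kcal/mol above the reactant at its lowest located minimum, in electronic energy at B3LYP-D3(BJ)/6-31G(d)//B3LYP-D3(BJ)/def2-SVP in the gas phase. After that comes a barrier that comes to 41.5 kcal/mol above the reactant at its lowest located minimum, in electronic energy at PBE0-D3(BJ)/def2-SVP//B3LYP-D3(BJ)/def2-SVP in the gas phase. The third single point gives a barrier that comes to 44.5 kcal/mol above the reactant at its lowest located minimum, in electronic energy at M06-2X/6-311+G(d,p)//B3LYP-D3(BJ)/def2-SVP in the gas phase. The final entry is a barrier that comes to 44.4 kcal/mol above the reactant at its lowest located minimum, in electronic energy at M06-2X/def2-TZVP//B3LYP-D3(BJ)/def2-SVP in the gas phase.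

Reactant against product gets its own paragraph, again in that order. The calculation arrives at a reaction energy that comes to -4.8 kcal/mol between the reactant and the product, each at its lowest located minimum, in electronic energy at B3LYP-D3(BJ)/def2-SVP in the gas phase. Next stands a reaction energy that comes to -5.4 kcal/mol between the reactant and the product, each at its lowest located minimum, in electronic energy at B3LYP-D3(BJ)/6-31G(d)//B3LYP-D3(BJ)/def2-SVP in the gas phase. After that comes a reaction energy that comes to -4.9 kcal/mol between the reactant and the product, each at its lowest located minimum, in electronic energy at PBE0-D3(BJ)/def2-SVP//B3LYP-D3(BJ)/def2-SVP in the gas phase. The third single point gives a reaction energy that comes to -2.9 kcal/mol between the reactant and the product, each at its lowest located minimum, in electronic energy at M06-2X/6-311+G(d,p)//B3LYP-D3(BJ)/def2-SVP in the gas phase. The final entry is a reaction energy that comes to -3.2 kcal/mol between the reactant and the product, each at its lowest located minimum, in electronic energy at M06-2X/def2-TZVP//B3LYP-D3(BJ)/def2-SVP in the gas phase.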